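A: How does `[H]/N=C(\C=C(N)N)C(C)N` shed an enamine when the only hydrogen on offer has to go from a methyl carbon to the imine carbon across a ring of four atoms?

B: Set out the bookkeeping. The labelled reaction, please.

A: `[H]/N=[C:8](\C=C(N)N)[CH:1](N)[CH3:9]>>N[CH:1]=[CH2:9].[H]/N=[CH:8]/C=C(N)N`. C8 is the imine carbon. It carries the imine nitrogen, the vinyl arm with two amino groups at its end, and C1. C1 bears an amino group and the methyl carbon C9. H9 is one of the hydrogens on C9.

B: So which bonds change?

A: C9-H9 breaks and C8-H9 forms. C1-C8 breaks. C1-C9, drawn single in the reactant, rises to a double bond in the product `[CH2:9]=[CH:1]N`. The other product is `[H]/N=[CH:8]/C=C(N)N`, with the former H9 on C8.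

B: The four reacting atoms are C8, C1, C9 and H9, one closed ring. Where does H9 stand at the saddle point, and how stretched is the carbon-carbon bond?

A: The optimised saddle point has C8-H9 at 1.22 Å and C9-H9 at 1.65 Å and C1-C8 at 1.76 Å at the transition state.

B: Distances alone leave open how far each bond has changed. What measure do you use?

A: A word on definitions: the bond orders are of Wiberg's kind, in the IAO basis and the charges are IAO charges, at B3LYP-D3(BJ)/def2-SVP on the data set's geometries. On the hydrogen: C9-H9 has made 75% of its change in bond order at the transition state, and C8-H9 has made 71% of its change in bond order.

B: And the bond between C1 and C8?

A: By the same measure, C1-C8 has made 32% of its change in bond order. Side by side, at the transition state, C9-H9 is further along than C1-C8.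

B: How are the two bonds to H9 placed against each other?

A: The calculation finds that at the transition state, C9-H9 and C8-H9 are about equally far along.

B: Has the new double bond shown itself?

A: The calculation gives a bond order of 1.16 for C1-C9 at the transition state.

B: How evenly do the changes run overall, and where does the saddle point stand between the two sides?

A: The calculation gives a synchronicity of 0.77 at the transition state, and the transition state is central.

B: Does H9 carry charge there?

A: The calculation gives a charge of 0.12 e on H9 at the transition state and a charge of -0.23 e on C9.

B: Now the energies. State the convention.

A: For the energies, what follows is electronic energy at B3LYP-D3/TZVP in the gas phase wherever nothing else is named, with each barrier counted from the reactant as the data set optimised it on its own. The energies are the RGD1 data set's own, at B3LYP-D3/TZVP; the set assigned the saddle point to this reaction with a trained classifier and reports no path followed from it at a DFT level; bond orders and charges are ours, at B3LYP-D3(BJ)/def2-SVP on the data set's geometries.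

B: How high is the climb?

A: The calculation gives a barrier in electronic energy at B3LYP-D3/TZVP in the gas phase (above the reactant as the data set optimised it on its own) that comes to 101.1 kcal/mol.

B: And how do the two sides compare?

A: The calculation gives a 26.7 kcal/mol reaction energy in electronic energy at B3LYP-D3/TZVP in the gas phase (between the molecules of the two sides, each as the data set optimised it on its own).

B: Then the way back, from the two products?

A: For that direction the calculation gives a reverse barrier of 74.5 kcal/mol in electronic energy at B3LYP-D3/TZVP in the gas phase (above the separate products, each as the data set optimised it on its own).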